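Two reactions for later reference, the isopropoxy member first, then the bromo member: `CO[C:7](=O)[C@@:1]1(C)[CH:6]=[CH:5][CH:8]=[C:2]1OC(C)C>>CO[C:7](=O)[C@@H:6]1[C:1](C)=[C:2](OC(C)C)[CH:8]=[CH:5]1` and `CO[C:7](=O)[C@:1]1(C)[CH:6]=[CH:5][CH:8]=[C:2]1Br>>CO[C:7](=O)[C@H:6]1[C:1](C)=[C:2](Br)[CH:8]=[CH:5]1`. The two reactions shown share their class: either one, taken from left to right as drawn, is a [1,5]-sigmatropic shift of an acyl group around a cyclopentadiene ring.

What stays the same in the isopropoxy member and the bromo member: the cyclopentadiene ring, the methyl group and the methyl ester. On the left-hand side of each, C1 is the saturated ring carbon, bearing the methyl group and the ester carbon C7, with C6 and C2 as its ring neighbours. On the right-hand side of each, C6 is the saturated ring carbon, bearing C7 and a hydrogen, and C1 keeps the methyl group. The right-hand side has the new bond C7-C6, and C7-C1 is lost. C1-C2 and C5-C8 each rise to a double bond; C6-C5 and C8-C2 each drop to a single bond.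

The one change from member to member is the group on C2: an isopropoxy group, attached through its oxygen, in the isopropoxy member, and a bromine atom in the bromo member. On both sides it stands on C2, an atom whose ring bonds C1-C2 and C8-C2 change. On the left-hand side, C2 is next to C1, the atom bearing C7. On the right-hand side, C1 stands between C2 and C6, the atom now bearing C7.

Only the level changes; the reaction energies stay electronic and in the gas phase; which member has the lower, that is the more negative, reaction energy is said only for differences above 1.0 kcal/mol; a reaction energy is, for both members, the difference between the reactant and the product, each at its lowest located minimum, left-hand side subtracted from right-hand side; the same structures, those optimised at B3LYP-D3(BJ)/def2-SVP, are used at both levels. At B3LYP-D3(BJ)/def2-SVP the isopropoxy member shows a reaction energy of -0.2 kcal/mol, the bromo member one of -3.0 kcal/mol, so that the bromo member lies 2.8 kcal/mol lower. At ωB97M-V/def2-TZVP the reaction energy of the isopropoxy member is -0.2 kcal/mol and that of the bromo member -2.6 kcal/mol: the bromo member is lower in reaction energy by 2.4 kcal/mol. The bromo member's reaction energy less the isopropoxy member's equals the energy of an exchange on paper, in which the bromo member's reaction runs forwards and the isopropoxy member's backwards. As the level changes, the isopropoxy member's reaction energy shifts by 0.0 kcal/mol, the bromo member's by +0.4 kcal/mol; with its sign, the difference is -2.8 kcal/mol before and -2.4 kcal/mol after the change, 0.4 kcal/mol apart. Within the class (155 counted pairs from 129 reactions), a pair's difference changes by a median of 0.3 kcal/mol, against 0.6 kcal/mol for a reaction energy alone, both as sizes; in eight pairs out of ten the change is 0.7 kcal/mol or less; a lower member can be named at B3LYP-D3(BJ)/def2-SVP in 78 pairs: at ωB97M-V/def2-TZVP the same member is lower in 60, the other in none, and the call is too close in 18; that count includes this pair. For one more pair from the class, estimate the difference at ωB97M-V/def2-TZVP by the one at B3LYP-D3(BJ)/def2-SVP; eight times out of ten the two lie within 0.7 kcal/mol; in 60 of the 78 ranked pairs the lower member stays the same; the 0.3 kcal/mol of a difference compares with 0.6 kcal/mol for a reaction energy on its own: at least double; what is measured is the change of level, not the error of either level. For this pair the rule is off by 0.4 kcal/mol, a miss within the 0.7 kcal/mol that covers eight pairs in ten; and the bromo member keeps the lower reaction energy from B3LYP-D3(BJ)/def2-SVP to ωB97M-V/def2-TZVP.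

How often such an estimate holds was counted on some computed cases of the class; for further cases it may hold less often.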